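In `O=[N+]([O-])c1ccccc1[C:3]1=[CH:7][C:5](=[O:2])[C:6](=[O:4])[O:9]1` an ortho-nitrophenyl group sits on C3, a single hydrogen sits on C7, and the carbonyl oxygens O2 and O4 sit on C5 and C6. The whole reaction as drawn is `O=[N+]([O-])c1ccccc1[C:3]1=[CH:7][C:5](=[O:2])[C:6](=[O:4])[O:9]1>>O=[N+]([O-])c1ccccc1[C:3]([CH:7]=[C:5]=[O:2])=[O:9].[C-:6]#[O+:4]`.

As drawn, from left to right, this step is a loss of carbon monoxide from a furan-2,3-dione to an alpha-oxoketene.

What stands on each side? The left side holds one molecule, built on a five-membered ring of four carbons and one oxygen, with two carbonyl groups on adjacent ring carbons. The right side holds two molecules: the alpha-oxoketene `O=C=CC(=O)c1ccccc1[N+](=O)[O-]`, an open chain on the aryl group, and carbon monoxide, `[C-]#[O+]`.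

Which bonds are gone? Two bonds break, and both end at C6: O9-C6 and C6-C5. With O9-C6 broken the five-membered ring is open, and with C6-C5 broken C6 is bound to O4 alone.

Which bonds are new? No bond forms between atoms that are apart on the left side. The change lies in the drawn order of bonds present on both sides. O9-C3 rises to a double bond. C7-C3 drops to a single bond. C5-C7 rises to a double bond. C6-O4 is drawn double on the left and triple on the right, with a formal negative charge on C6 and a formal positive charge on O4.

What sits at the reacting atoms on the right? C3 is a ketone carbon that carries the ortho-nitrophenyl group, with O9 as its ketone oxygen. C5 is the carbonyl carbon of the ketene end, and C7 is the hydrogen-bearing carbon of that end.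

In this class one molecule becomes two; the geometries, the harmonic frequencies and the energies all come from one level, B3LYP-D3(BJ)/def2-SVP in the gas phase; each reaction energy is the difference between the separate, relaxed molecules of the two sides: what the product side has, less what the reactant side has.

A correction of -4.6 kcal/mol leads from this step's reaction energy of 20.3 kcal/mol in electronic energy to 15.7 kcal/mol with zero-point energy.

Every vibration keeps some energy even at absolute zero, its zero-point energy; two molecules made from one have fewer vibrations together than the one had.

Class aside, over 8,144 computed steps in which one molecule becomes two, none larger than 24 non-hydrogen atoms, the median of the corrections is -3.8 kcal/mol and four in five fall between -5.0 kcal/mol and -2.4 kcal/mol; for any such step of a class not counted here: take 3.8 kcal/mol off its electronic reaction energy; margin 1.4 kcal/mol.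

For the 350 steps counted in this class alone the correction has a median of -4.3 kcal/mol and spans -4.5 kcal/mol to -3.9 kcal/mol in four cases of five; this step lies under that range.

To estimate the reaction energy with zero-point energy of a further step of this class, take 4.3 kcal/mol off its electronic reaction energy and allow 0.4 kcal/mol, as far as that range reaches from the median; the margins told here describe the correction's spread, not the reaction energy's accuracy.

The coarser rule, worked on this step, gives 16.5 kcal/mol where the calculation has 15.7 kcal/mol: 0.8 kcal/mol apart, inside the coarser rule's margin of 1.4 kcal/mol.

By the class's median, 20.3 kcal/mol less 4.3 kcal/mol, the estimate for this step is 16.0 kcal/mol: a gap of 0.3 kcal/mol to the computed 15.7 kcal/mol, inside the class's margin of 0.4 kcal/mol; on this step the class's rule is the closer of the two; a step beyond the end of the class's range that lies nearer the median can still lie inside the class's margin, which is that range's longer side. With the geometries unchanged, a better level, ωB97M-V/def2-TZVP, gives this step an electronic reaction energy of +12.5 kcal/mol.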